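How do the two reactions below compare, from the bonds that each one changes to what the calculation gives for each of them?

The first reaction is drawn as `C[N:9]=[O:1].C=[C:12](C)[O:13]C>>C=[C:12](C)[O:1][N:9](C)[O:13]C`, and the second reaction as `C=[CH:5][CH:4](C)[C:2](=[O:6])[NH:3]C>>C[CH:4]=[C:2]=[O:6].C=[CH:5][NH:3]C`.

Into the first reaction go two molecules. One is `C[N:9]=[O:1]`: a methyl group stands on N9, and N9 is joined to O1 by a double bond. The other is `C=[C:12](C)[O:13]C`. Its C12 is the inner carbon of a carbon-carbon double bond with a methylene end. C12 also bears a methyl group and O13, and O13 carries a methyl group of its own. O13 and its methyl group are a methoxy group.

Four bonds change, and all four lie among N9, O1, C12 and O13. The O13-N9 bond forms, the C12-O1 bond forms, the C12-O13 bond breaks, and N9-O1 drops to a single bond. At the transition state the reacting atoms form a ring of four atoms. Read from the product, `C=[C:12](C)[O:1][N:9](C)[O:13]C`, the methoxy group has moved from C12 to N9, and O1 has taken its place on C12. N9 now bears three single bonds: to its methyl group, to O1 and to O13. A chain runs from C12 through O1 and N9 to O13. The nitrogen-oxygen double bond of the start is gone, and a nitrogen atom with two oxygen atoms on it stands in its place. The carbon-carbon double bond at C12 stands at the end as it stood at the start, with its methylene end, and the methyl group on C12 stays too. Every atom of the two molecules is still there, now in one molecule. The calculation follows the exchange from the two separate molecules through the four-atom ring to the single product.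

The first reaction's barriers are counted from the separated molecules, the second's from the minimum at the reactant end of the path; all stand at ωB97M-V/def2-TZVP on geometries from B3LYP-D3(BJ)/def2-SVP in the gas phase. Temperature 298.15 K; zero-point and thermal terms from a frequency calculation at B3LYP-D3(BJ)/def2-SVP. For the first reaction, in kcal/mol: 74.7 in electronic energy, 74.2 with zero-point energy, 73.8 as an enthalpy, 86.2 as a free energy (harmonic, 1 atm), 84.5 as a free energy (low modes after Grimme, 1 M).

Into the second reaction goes one molecule, `C=[CH:5][CH:4](C)[C:2](=[O:6])[NH:3]C`, an amide. C2 is the carbonyl carbon, joined to O6 by a double bond and to N3 by a single bond. N3 bears a hydrogen and a methyl group. On its other side C2 is joined to C4, which bears a hydrogen and a methyl group and is also joined to C5. C5 is the inner carbon of a carbon-carbon double bond with a methylene end.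

The N3-C5 bond forms, the C4-C5 bond breaks, the N3-C2 bond breaks, and C4-C2 rises to a double bond. At the transition state four of the five labelled atoms form a ring, and the C2-O6 bond, which is drawn double on both sides and changes only in its computed order, lies outside it: N3, C2, C4 and C5 make up the ring, and O6 stands outside. Two molecules come out. One is `C[CH:4]=[C:2]=[O:6]`, a ketene: C2 now carries two double bonds, one to C4 and one to O6, and C4 keeps its methyl group and its hydrogen. The other is `C=[CH:5][NH:3]C`: N3 keeps its hydrogen and its methyl group and now stands on C5, and C5 keeps its double bond to the methylene end. The two-carbon unit of C5 and its methylene end has moved from C4 to N3, and the amide group of the start is gone. The calculation treats the change as one reaction step from the amide to the two fragments.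

The second reaction's barrier in kcal/mol: electronic energy 87.1; with zero-point energy 84.3; enthalpy 84.0; free energy (harmonic, 1 atm) 85.4; free energy (low modes after Grimme, 1 M) 84.9.

Two molecules enter the first reaction, and one molecule enters the second reaction.

At 298.15 K a move of the standard state from 1 atm to 1 M takes 1.9 kcal/mol (RT ln 24.46) off a free-energy barrier where two molecules become one saddle point, as in the first reaction; where one species goes in, as in the second reaction, it changes nothing. Apart from the standard state, the last step moves the first reaction's barrier by +0.2 and the second's by -0.5 kcal/mol: the low modes' treatment after Grimme.

Laid side by side, the drawings share a good deal. Each holds a carbon-carbon double bond with a methylene end, and each keeps that double bond from start to end. Each holds a methyl group on nitrogen, and that group stays on its nitrogen throughout. In each reaction a group changes its partner atom: a methoxy group in the first reaction, a two-carbon unit in the second reaction. Each has a ring of four atoms at its saddle point. The bonds themselves run the other way round. The first reaction has two bonds that form and one that breaks, and the second reaction has one bond that forms and two that break. The first reaction forms a carbon-oxygen bond and a nitrogen-oxygen bond and breaks a carbon-oxygen bond. The second reaction forms a carbon-nitrogen bond and breaks a carbon-nitrogen bond and a carbon-carbon bond.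

Set side by side, the first reaction starts from two molecules, the second reaction from one; in neither is a hydrogen among the atoms whose bonds form or break.

Across the exchange of the first reaction and the fragmentation of the second reaction, in electronic energy the second reaction's barrier is the higher by 12.4 kcal/mol; in free energy (low modes after Grimme, 1 M) the two lie within 1.0 kcal/mol of each other: the gap has closed to within that mark.

The first reaction joins two molecules into one, and the second reaction turns one molecule into two.

Step by step, the first reaction's barrier less the second's changes by +2.3 with zero-point energy, by -0.1 on the way to enthalpy, by +11.0 on the way to free energy and by -1.2 kcal/mol in the last step: together +12.0 kcal/mol, from -12.4 kcal/mol in electronic energy to -0.4 kcal/mol in free energy (low modes after Grimme, 1 M). The largest of the four parts is that of the step to free energy; what the step to free energy gives, the last step takes back in part.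

Now the two molecules of the first reaction beside the single amide of the second reaction: going from enthalpy to free energy (harmonic, 1 atm) moves the first reaction's barrier by +12.4 and the second reaction's by +1.4 kcal/mol: the first reaction's step is the higher by 11.0 kcal/mol.

At the saddle point of the first reaction the two molecules are one structure.

Of the first reaction's step of +12.4 kcal/mol from enthalpy to free energy (harmonic, 1 atm), translation gives +10.7, rotation +5.6, the vibrations -3.9 kcal/mol.

The amide of the second reaction is one molecule at the start and still one structure at its saddle point.

Of the second reaction's step of +1.4 kcal/mol from enthalpy to free energy (harmonic, 1 atm), translation gives 0.0, rotation +0.1, the vibrations +1.3 kcal/mol.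

Read across both drawings, of the two steps from enthalpy to free energy, the motion of whole molecules (translation and rotation) gives +16.3 in the first reaction and +0.1 kcal/mol in the second reaction: in the first reaction the vibrations give back a part of what the lost motion costs.

For the two reactions drawn, as in 100 of 100 pairs of this kind, the reaction from two molecules has the higher step from enthalpy to free energy.

Two molecules that move and turn freely become one structure at the saddle point; motions of whole molecules become vibrations, entropy is lost, and at 298.15 K that loss raises the free-energy barrier.

Back at the four-atom rings of the first reaction and the second reaction, zero-point energy shifts the second reaction's barrier by -2.8 and the first reaction's by -0.5 kcal/mol; 2.3 kcal/mol lies between the two steps, and the lower one is the second reaction's.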